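`O=C1CC[N+:5](=[CH2:8])[N-:1]1.C[C:9]#[C:3]c1c(F)c(F)c(F)c(F)c1F`

The group on C3 is the one thing that separates the two alkynes: pentafluorophenyl in `C[C:9]#[C:3]c1c(F)c(F)c(F)c(F)c1F`, 3-chlorophenyl in `C[C:9]#[C:3]c1cccc(Cl)c1`. The partner is the same in both: `O=C1CC[N+:5](=[CH2:8])[N-:1]1`. Its ring holds a carbonyl group beside N1, and its methylene end, C8, hangs on N5. Drawn out for the pentafluorophenyl member, the step is `O=C1CC[N+:5](=[CH2:8])[N-:1]1.C[C:9]#[C:3]c1c(F)c(F)c(F)c(F)c1F>>C[C:9]1=[C:3](c2c(F)c(F)c(F)c(F)c2F)[N:1]2C(=O)CC[N:5]2[CH2:8]1`. Two bonds form, C8-C9 and N1-C3, while C3-C9 drops to a double bond and C8-N5 drops to a single bond. A new ring closes through N1, C3, C9, C8 and N5. The varied group sits directly on an atom that gains a bond, while C9, at the other end of the triple bond, carries a methyl group.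

A sceptic wants several things settled before saying anything about this swap. Does it touch the barrier at all, and by how much? Does it show at C3, where it was made, or does it reach the other end of the alkyne? How evenly do the two new bonds grow? Where does the step end?

The barrier comes first, and for that the convention has to be clear: energies are given in electronic energy at ωB97M-V/def2-TZVP//B3LYP-D3(BJ)/def2-SVP in the gas phase and a barrier is counted from the complex of the two partners, unless something else is named. In the calculation, going from the pentafluorophenyl member to the 3-chlorophenyl member raises the barrier in electronic energy above the complex of the two partners at ωB97M-V/def2-TZVP//B3LYP-D3(BJ)/def2-SVP in the gas phase by 2.0 kcal/mol, from 18.3 kcal/mol to 20.3 kcal/mol.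

That is one number for each member. What has to be looked at next is each member's transition state. For reading those structures, the bond orders are of Wiberg's kind, in the IAO basis and the charges are IAO charges, at B3LYP-D3(BJ)/def2-SVP. Where on the path does each saddle point stand? Here the transition state is early in both members.

Now the atoms nearest the swap. Has anything shifted at C3 or at N1, its new neighbour, or in the mean progress of the bonds? At the computed saddle points, the two members are about the same in the mean share of their change in bond order that the two forming bonds have made, the charge on C8, the charge on N1 and the charge on C3, all at the transition state.

That leaves the balance between the two bonds, to be checked member by member. Which one has come further? Here C8-C9 is further along than N1-C3 at the transition state of the pentafluorophenyl member. Likewise, at the transition state of the 3-chlorophenyl member, C8-C9 is further along than N1-C3.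

How even is the change, then, in numbers? For the two saddle points, the synchronicity at the transition state of the pentafluorophenyl member, 0.57, is smaller than that at the transition state of the 3-chlorophenyl member, 0.64.

One reacting atom is still unaccounted for: C9, the alkyne carbon bonded to C3. What charge does it carry in each member? The optimised structures answer with this: the charge on C9 at the transition state of the pentafluorophenyl member, -0.04 e, is more positive than that at the transition state of the 3-chlorophenyl member, -0.07 e.

Where does the step end? At the far end of the path, the reaction energy in electronic energy between the minima at the two ends of the path at ωB97M-V/def2-TZVP//B3LYP-D3(BJ)/def2-SVP in the gas phase for the 3-chlorophenyl member, -47.2 kcal/mol, is lower than that for the pentafluorophenyl member, -45.6 kcal/mol.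

One more check remains for the sceptic: does the gap between the barriers depend on the method? The pentafluorophenyl member has a 14.8 kcal/mol barrier in electronic energy above the complex of the two partners at B3LYP-D3(BJ)/def2-SVP in the gas phase for the pentafluorophenyl member. The 3-chlorophenyl member has a 16.6 kcal/mol barrier in electronic energy above the complex of the two partners at B3LYP-D3(BJ)/def2-SVP in the gas phase for the 3-chlorophenyl member.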